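The reactant `N[C:3]1=[N:7]C[C:1](N)=[C:8]1N` is a five-membered ring of four carbons and one nitrogen. C3 bears an amino group and is drawn with a double bond to the ring nitrogen N7. C8 sits between C3 and C1, carries an amino group of its own, and is drawn with a double bond to C1. C1 holds the third amino group and is joined to a methylene carbon, which in turn is joined to N7.

What has to change to reach `N[C:3]1=[C:8](N)[C:1]2(N)C[N:7]12`? The new bond C1-N7 forms across the ring. C1 and N7 are both attached to the methylene carbon, so the product holds a three-membered ring fused to a four-membered one. Of the two drawn double bonds, C8-C1 drops to a single bond and C3-N7 drops to a single bond, while C3-C8 rises to a double bond. N7 ends with three single bonds, to C3, to C1 and to the methylene carbon. At the saddle point the reacting atoms C1 and N7 form a ring of three atoms with the bridging carbon.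

How high is the climb to that saddle point, and from where is it counted? The convention comes before any value: unless something else is named, an energy here is an electronic energy at B3LYP-D3(BJ)/def2-SVP in the gas phase, and a barrier is counted from the minimum at the reactant end of the path. The saddle point and the minima on both sides of it were optimised there, and every other level enters as a single point on those geometries.

What does the geometry's own level give for the step? The calculation gives a barrier in electronic energy above the minimum at the reactant end of the path at B3LYP-D3(BJ)/def2-SVP in the gas phase that comes to 66.4 kcal/mol. For the two ends of the path it gives a reaction energy in electronic energy between the minima at the two ends of the path at B3LYP-D3(BJ)/def2-SVP in the gas phase that comes to 63.5 kcal/mol.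

How does the barrier move when the level changes? Taking the levels one name after another, the calculation finds that the barrier in electronic energy above the minimum at the reactant end of the path in the gas phase, always with the saddle point and the minima on both sides as optimised at B3LYP-D3(BJ)/def2-SVP, comes to 66.4 kcal/mol at B3LYP-D3(BJ)/def2-SVP, 65.5 kcal/mol at B3LYP/def2-SVP, 65.4 kcal/mol at M06-2X/def2-TZVP and 65.3 kcal/mol at ωB97M-V/def2-TZVP.

What is the shift for each of them? To begin with the level of the same basis set, in electronic energy in the gas phase, the change from B3LYP-D3(BJ)/def2-SVP to B3LYP/def2-SVP//B3LYP-D3(BJ)/def2-SVP moves the barrier, counted from the minimum at the reactant end of the path, by 0.9 kcal/mol, which counts as about the same. Next, in electronic energy in the gas phase, the change from B3LYP-D3(BJ)/def2-SVP to M06-2X/def2-TZVP//B3LYP-D3(BJ)/def2-SVP moves the barrier, counted from the minimum at the reactant end of the path, by 1.0 kcal/mol, which counts as about the same. Then, in electronic energy in the gas phase, the change from B3LYP-D3(BJ)/def2-SVP to ωB97M-V/def2-TZVP//B3LYP-D3(BJ)/def2-SVP lowers the barrier, counted from the minimum at the reactant end of the path, by 1.1 kcal/mol.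

And the reaction energy at these three levels? The calculation gives a reaction energy in electronic energy between the minima at the two ends of the path at B3LYP/def2-SVP//B3LYP-D3(BJ)/def2-SVP in the gas phase that comes to 62.5 kcal/mol. Next comes a reaction energy in electronic energy between the minima at the two ends of the path at M06-2X/def2-TZVP//B3LYP-D3(BJ)/def2-SVP in the gas phase that comes to 58.8 kcal/mol. The remaining level yields a reaction energy in electronic energy between the minima at the two ends of the path at ωB97M-V/def2-TZVP//B3LYP-D3(BJ)/def2-SVP in the gas phase that comes to 59.8 kcal/mol.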